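The bonds to be made and broken are read from the labelled atoms of the reaction as drawn: `COC(=O)[N-:4][N+:9](C)=[CH2:3].c1cc([C:5]#[CH:1])ccn1>>COC(=O)[N:4]1[N:9](C)[CH2:3][CH:1]=[C:5]1c1ccncc1`. As drawn, from left to right, this step is a 1,3-dipolar cycloaddition of an azomethine imine to an alkyne.

Two molecules stand on the left side. The azomethine imine carries a formal positive charge on N9 and a formal negative charge on N4, and these two nitrogens are directly bonded. Its carbon end, C3, is a methylene group double-bonded to N9. A methoxycarbonyl group stands on N4, and a methyl group stands on N9. The alkyne is a terminal one: C1 bears a hydrogen, and C5 bears a pyridine ring, attached through the ring carbon para to the ring nitrogen. One neutral molecule stands on the right side, built on a five-membered ring that contains two adjacent nitrogens. Two bonds form. C3-C1 is the new bond between the methylene carbon and the hydrogen-bearing alkyne carbon. N4-C5 is the new bond between the negatively charged nitrogen and the alkyne carbon that bears the pyridine ring. No bond breaks outright. C3-N9 drops to a single bond, and C1-C5, triple on the left side, is a double bond on the right side. N9 ends with three single bonds and N4 with three single bonds, and neither nitrogen carries a formal charge in the product.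

A reaction energy here is the product side's energy less the reactant side's, taken between the separate, relaxed molecules of the two sides; throughout this class two molecules become one; geometries, harmonic frequencies and energies are all computed at B3LYP-D3(BJ)/def2-SVP in the gas phase; 298.15 K, every species an ideal gas at 1 atm. A correction of +17.6 kcal/mol leads from this step's reaction energy of -66.7 kcal/mol in electronic energy to -49.1 kcal/mol in free energy. By itself the entropy term is +14.3 kcal/mol: of two molecules' translation and rotation only one molecule's is left in the product; the remaining +3.3 kcal/mol of the correction comes from zero-point energy and thermal enthalpy. Over all 22,021 computed steps in which two molecules become one, whatever their class, none larger than 28 non-hydrogen atoms, the corrections centre on a median of +18.1 kcal/mol, with four in five between +16.1 kcal/mol and +19.7 kcal/mol; for a step whose class is not counted, that gives: electronic reaction energy plus 18.1 kcal/mol, margin 2.0 kcal/mol. That count is mostly of cycloadditions, though, and a whole class of any kind can lie outside its margin, often at about 15 kcal/mol. Set apart as this class, 137 counted steps show a median correction of +18.1 kcal/mol, with +16.6 kcal/mol to +19.4 kcal/mol for four in five; the step told here stands inside that range. For a further step of the class: add 18.1 kcal/mol to its electronic reaction energy to obtain the one in free energy; margin 1.5 kcal/mol, that range's farthest reach from its median; both margins are on the correction between the two kinds of energy, neither on the level's own error. On this step, by the count of molecules alone, -66.7 kcal/mol plus 18.1 kcal/mol gives -48.6 kcal/mol, 0.5 kcal/mol from the computed -49.1 kcal/mol: inside the count's margin of 2.0 kcal/mol. By the class's median, -66.7 kcal/mol plus 18.1 kcal/mol, the estimate for this step is -48.6 kcal/mol: a gap of 0.5 kcal/mol to the computed -49.1 kcal/mol, inside the class's margin of 1.5 kcal/mol; on this step neither rule is the closer.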